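The ring in which the bonds change, in `CC(C)(C)[N:1]=[N+:7]=[N-:3].C[C:2](C=O)=[CH2:5]>>CC(C)(C)[N:1]1[N:7]=[N:3][C@:2](C)(C=O)[CH2:5]1`, has five atoms at the saddle point: N1, N7 and N3 of the azide, and C2 and C5 of the alkene. The step drawn here, read from left to right, is a 1,3-dipolar cycloaddition of an azide to an alkene. N1 carries the tert-butyl group and N3 is the terminal nitrogen. C5 is the methylene end of the double bond, and C2 bears a methyl group and the carbonyl group. Two bonds form, N1-C5 and N3-C2. N1-N7 drops to a single bond, and C5-C2 drops to a single bond. The saddle point is s-cis: the oxygen of the carbonyl group stands on the same side of its bond to C2 as the double bond C5-C2.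

The saddle point and the minima on both sides were optimised at B3LYP-D3(BJ)/def2-SVP. M06-2X/6-31G(d) and ωB97M-V/def2-TZVP enter as single points on those geometries. How high does the saddle point stand at each of these levels? How far apart are the numbers, and in which direction? What does each level say of the step as a whole?

Energies are given in electronic energy at B3LYP-D3(BJ)/def2-SVP in the gas phase and a barrier is counted from the separated molecules, unless something else is named. At the level of the optimisation, the calculation arrives at an 11.6 kcal/mol barrier in electronic energy above the separated molecules at B3LYP-D3(BJ)/def2-SVP in the gas phase. The first single point gives a 14.7 kcal/mol barrier in electronic energy above the separated molecules at M06-2X/6-31G(d)//B3LYP-D3(BJ)/def2-SVP in the gas phase. The second gives a 17.8 kcal/mol barrier in electronic energy above the separated molecules at ωB97M-V/def2-TZVP//B3LYP-D3(BJ)/def2-SVP in the gas phase.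

The whole step has its own number at each level. The level of the optimisation yields a -22.7 kcal/mol reaction energy in electronic energy between the separate, relaxed molecules of the two sides at B3LYP-D3(BJ)/def2-SVP in the gas phase. The first single point gives a -29.7 kcal/mol reaction energy in electronic energy between the separate, relaxed molecules of the two sides at M06-2X/6-31G(d)//B3LYP-D3(BJ)/def2-SVP in the gas phase. The second gives a -26.1 kcal/mol reaction energy in electronic energy between the separate, relaxed molecules of the two sides at ωB97M-V/def2-TZVP//B3LYP-D3(BJ)/def2-SVP in the gas phase.

Now the shifts against the geometry's own level, for the saddle point alone. In the first case, from B3LYP-D3(BJ)/def2-SVP to M06-2X/6-31G(d)//B3LYP-D3(BJ)/def2-SVP the barrier, counted from the separated molecules, rises by 3.1 kcal/mol; both barriers are in electronic energy in the gas phase. In the second case, from B3LYP-D3(BJ)/def2-SVP to ωB97M-V/def2-TZVP//B3LYP-D3(BJ)/def2-SVP the barrier, counted from the separated molecules, rises by 6.2 kcal/mol; both barriers are in electronic energy in the gas phase.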